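Begin with me at the reactant end of the path, with every bond as drawn on the left of this scheme: `C/[N+:1]([CH2-:2])=[CH:9]\C.C1CC1[C:5]#[CH:3]>>C[N:1]1[CH2:2][C:5](C2CC2)=[CH:3][C@@H:9]1C`. The step drawn here, read from left to right, is a 1,3-dipolar cycloaddition of an azomethine ylide to an alkyne.

What do you have on the left? The azomethine ylide is `C/[N+:1]([CH2-:2])=[CH:9]\C`. N1 carries a methyl group and a formal positive charge. It is double-bonded to C9, which bears a methyl group of its own and one hydrogen, and single-bonded to C2, a methylene end with a formal negative charge. The alkyne is `C1CC1[C:5]#[CH:3]`. C3 is the terminal carbon with its hydrogen, C5 bears the cyclopropyl ring, and a triple bond joins the two. Notice what the drawing offers you: the ylide has two carbon ends, C2 and C9, and the alkyne has two carbons, C3 and C5.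

What has to change? Read the right-hand side of the scheme and pair the atoms up. C9 is bonded to C3 there and C2 to C5, so two bonds form, and N1, C2, C5, C3 and C9 make up a ring of five atoms. C9-N1 drops to a single bond. C3-C5 is a double bond on that side. The cyclopropyl ring keeps its three carbons and stays on C5, and the methyl groups stay on N1 and C9.

You need two conventions for what comes next. Unless something else is named, an energy here is an electronic energy at B3LYP-D3(BJ)/def2-SVP in the gas phase, and a barrier is counted from the complex of the two partners. By bond order is meant the Wiberg bond order in the IAO basis, by charge the IAO charge.

How high is the barrier on the way to this ring? In the calculation the climb comes out as a 2.0 kcal/mol barrier in electronic energy above the complex of the two partners at B3LYP-D3(BJ)/def2-SVP in the gas phase, and beside it stands a 2.9 kcal/mol barrier in electronic energy above the complex of the two partners at ωB97M-V/def2-TZVP//B3LYP-D3(BJ)/def2-SVP in the gas phase.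

Where does the transition state lie? The transition state comes at 23% of the stretch of the path in which the bonds change. Look there at the pair C9 and C3 and at the pair C2 and C5. 23% into the stretch of the path in which the bonds change, the electronic energy at B3LYP-D3(BJ)/def2-SVP in the gas phase stands at 2.0 kcal/mol above the complex of the two partners; C9-C3 is 2.54 Å long (bond order 0.17), C2-C5 is 2.58 Å long (0.17). And how far have the bond changes come at the transition state? Judged by how far the bond changes have come at the transition state, 16% on average (under 40% early, over 60% late), the transition state is early; the per cent of the stretch says where it lies on the way, which is another measure. The path runs in one stage.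

Stay with the same four atoms, C9, C3, C2 and C5, and go on along the path. 96% into the stretch of the path in which the bonds change, the electronic energy at B3LYP-D3(BJ)/def2-SVP in the gas phase stands at 58.9 kcal/mol below the complex of the two partners; C9-C3 is 1.71 Å long (bond order 0.92), C2-C5 is 1.63 Å long (0.93). At 96% of that stretch the path is not yet at its end: the energy there lies 19.5 kcal/mol above the minimum at the product end of the path. The calculation gives a reaction energy in electronic energy between the minima at the two ends of the path at B3LYP-D3(BJ)/def2-SVP in the gas phase that comes to -78.4 kcal/mol.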